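The azide `Fc1ccc([N:9]=[N+:2]=[N-:7])cc1` carries a para-fluorophenyl ring on N9, and N7 is its free end. The alkyne `FC(F)(F)C[C:5]#[CH:3]` has a hydrogen on C3 and, on C5, a methylene bearing the trifluoromethyl group. The step is drawn as `Fc1ccc([N:9]=[N+:2]=[N-:7])cc1.FC(F)(F)C[C:5]#[CH:3]>>Fc1ccc(-[n:9]2[n:2][n:7][cH:3][c:5]2CC(F)(F)F)cc1`. Two bonds form, N9-C5 and N7-C3, and they close a five-membered ring of N9, N2, N7, C3 and C5. The aryl ring and the side chain end up on neighbouring ring atoms. 

As drawn, from left to right, this step is a 1,3-dipolar cycloaddition of an azide to an alkyne.

How high should the climb be? The forecaster reasoned that the fluorinated aryl ring and the trifluoroethyl group would each draw electrons weakly. It expected neither partner to be strongly polarized. The barrier should then be set mostly by the distortion needed to bend azide and alkyne. The aryl ring approaching the substituted carbon should add a further penalty. The forecaster expected a barrier above that of the unsubstituted parent.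

And the energy of the whole step? The forecaster reasoned that turning a triple bond and a high-energy azide into a ring with two new sigma bonds would be strongly exothermic. The forecaster expected the neighbouring aryl ring and side chain to erode part of that gain.

What does the saddle point cost? From here on, energies are given in electronic energy at ωB97M-V/def2-TZVP//B3LYP-D3(BJ)/def2-SVP in the gas phase and a barrier is counted from the separated molecules, unless something else is named. The calculation finds a 19.2 kcal/mol barrier in electronic energy above the separated molecules at ωB97M-V/def2-TZVP//B3LYP-D3(BJ)/def2-SVP in the gas phase. The blind forecast of 25.5 kcal/mol for the barrier in electronic energy above the separated molecules at ωB97M-V/def2-TZVP//B3LYP-D3(BJ)/def2-SVP in the gas phase turned out 6.3 kcal/mol too high.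

What becomes of that figure in other kinds of energy? Zero-point energy is the vibrational energy that a molecule keeps even at absolute zero. Next comes a 19.8 kcal/mol barrier in electronic energy with zero-point energy above the separated molecules at ωB97M-V/def2-TZVP//B3LYP-D3(BJ)/def2-SVP in the gas phase. Enthalpy follows, with a 19.5 kcal/mol barrier in enthalpy above the separated molecules at ωB97M-V/def2-TZVP//B3LYP-D3(BJ)/def2-SVP in the gas phase. The move to free energy yields a 31.8 kcal/mol barrier in free energy (harmonic, 1 atm) above the separated molecules at ωB97M-V/def2-TZVP//B3LYP-D3(BJ)/def2-SVP in the gas phase. Treating the low modes after Grimme gives a 33.4 kcal/mol barrier in free energy (low modes after Grimme, 1 atm) above the separated molecules at ωB97M-V/def2-TZVP//B3LYP-D3(BJ)/def2-SVP in the gas phase. The other standard state gives a 30.0 kcal/mol barrier in free energy (harmonic, 1 M) above the separated molecules at ωB97M-V/def2-TZVP//B3LYP-D3(BJ)/def2-SVP in the gas phase. With the Grimme treatment, that standard state leaves a 31.5 kcal/mol barrier in free energy (low modes after Grimme, 1 M) above the separated molecules at ωB97M-V/def2-TZVP//B3LYP-D3(BJ)/def2-SVP in the gas phase.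

From where is the count taken? So far the zero has been the separated molecules. The partners also meet in a complex at the reactant end of the path. Counted from there, the saddle point stands at a 24.4 kcal/mol barrier in electronic energy above the complex of the two partners at ωB97M-V/def2-TZVP//B3LYP-D3(BJ)/def2-SVP in the gas phase. The same zero leads to a 26.6 kcal/mol barrier in free energy (harmonic, 1 atm) above the complex of the two partners at ωB97M-V/def2-TZVP//B3LYP-D3(BJ)/def2-SVP in the gas phase. Counted from the complex of the two partners the barrier in electronic energy at B3LYP-D3(BJ)/def2-SVP in the gas phase is 6.6 kcal/mol higher than counted from the separated molecules. The depth of the complex is no sharp number here: in a double-zeta basis close partners borrow each other's basis functions, and that lowers both the complex and the transition state by a few kcal/mol against the separated molecules.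

Where does the step lead? The two sides show a reaction energy of -72.1 kcal/mol in electronic energy between the separate, relaxed molecules of the two sides at ωB97M-V/def2-TZVP//B3LYP-D3(BJ)/def2-SVP in the gas phase. The blind forecast of -66.0 kcal/mol for the reaction energy in electronic energy between the separate, relaxed molecules of the two sides at ωB97M-V/def2-TZVP//B3LYP-D3(BJ)/def2-SVP in the gas phase turned out 6.1 kcal/mol too high. The path shows a reaction energy of -65.8 kcal/mol in electronic energy between the minima at the two ends of the path at ωB97M-V/def2-TZVP//B3LYP-D3(BJ)/def2-SVP in the gas phase. The same path has a reaction energy of -64.1 kcal/mol in electronic energy between the minima at the two ends of the path at B3LYP-D3(BJ)/def2-SVP in the gas phase.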